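`FC(F)(F)c1cc[c:3]([N+:5]#[C-:6])cc1`

The ring carbon C3 belongs to a benzene ring. Its two ring neighbours each bear a hydrogen, and C3 itself carries the isocyano group through the nitrogen N5. At the end of that group stands the carbon C6, which has no further substituent and is tied to N5 by a triple bond. The trifluoromethyl group stands para to C3, on the ring carbon opposite, with two ring carbons between the two positions on either side. The step as drawn is `FC(F)(F)c1cc[c:3]([N+:5]#[C-:6])cc1>>FC(F)(F)c1cc[c:3]([C:6]#[N:5])cc1`.

One molecule stands on each side of the arrow, and both hold the same atoms, so the two are isomers. What differs is the connectivity. On the left the chain runs from C3 through N5 to C6; on the right it runs from C3 through C6 to N5. The nitrogen thus passes from the middle of the chain to its end, and the terminal carbon passes from the end to the middle. In each structure C3 is singly bonded to one atom of the group: N5 on the left, C6 on the right. Two bonds therefore change, both at the ring carbon: C3-C6 forms and C3-N5 breaks. A triple bond between the nitrogen and the carbon of the group is drawn on both sides. The formal charges differ as well: the left structure has a positive charge on N5 and a negative charge on C6, and the right structure shows none. The six-membered ring, its four hydrogens and the trifluoromethyl group appear alike on both sides, and none of their bonds is among those that change. How high is the saddle point that separates these two structures?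

No structure was relaxed in a solvent: each number there rests on single points at the gas-phase geometries and is set against the gas phase; energies are electronic, at B3LYP-D3(BJ)/def2-SVP, the barrier counted from the minimum at the reactant end of the path; 0.5 kcal/mol or less counts as about the same. The calculation finds a barrier of 42.5 kcal/mol in the gas phase for this step. For acetonitrile, the conductor-like model raises the barrier by 0.5 kcal/mol; SMD lowers it by 0.3 kcal/mol: both count as about the same as in the gas phase. For toluene, the conductor-like model raises the barrier by 0.2 kcal/mol; SMD lowers it by 0.2 kcal/mol: both count as about the same as in the gas phase. In the conductor-like model the barrier comes out about the same in acetonitrile and in toluene: 0.3 kcal/mol apart. The charges are IAO charges. The labelled atoms are the ring carbon C3, the nitrogen N5 and the carbon C6 of the group as drawn, and at them C3-C6 forms and C3-N5 breaks. At the transition state the labelled atoms bear about as much charge, signs aside, as at the reactant end of the path. Of every 100 steps computed alike whose labelled atoms bear about as much charge, signs aside, at the transition state, acetonitrile in the conductor-like model lowers the barrier in 51, leaves it about the same in 33 and raises it in 16: this step is one of the 33 with about the same barrier; in SMD acetonitrile leaves this step's barrier about the same.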